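What do the two forming bonds look like at the transition state of `C[c:8]1[cH:1][cH:9]c(=O)o[cH:3]1.O=[N+]([O-])c1ccc([C:7]#[CH:2])cc1>>C[C:8]1=[CH:1][C@H:9]2C(=O)O[C@@H:3]1[CH:2]=[C:7]2c1ccc([N+](=O)[O-])cc1`, and how high is the barrier?

The forecaster thought that the ring would offer a four-carbon unit ending at C9 and C3 to the two alkyne carbons. Let us set that beside the drawing, slowly. As drawn, from left to right, this step is a Diels-Alder reaction of a 2-pyrone with an alkyne. Partner A is `C[c:8]1[cH:1][cH:9]c(=O)o[cH:3]1`, which bears C1, C3, C8 and C9, and partner B is `[CH:2]#[C:7]c1ccc([N+](=O)[O-])cc1`, which bears C2 and C7. In partner A, C9 stands beside the ring carbonyl, C3 carries the ring oxygen and C8 carries the methyl group. In partner B, C7 carries the nitrophenyl ring and C2 carries a hydrogen. Two bonds must form, C9-C7 and C3-C2.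

The forecaster argued that the ring carbonyl would leave partner A electron-poor and that the nitrophenyl group would do the same to partner B. It reasoned that neither partner should then give the other strong electronic help. The forecaster concluded that the barrier would come from disrupting the ring and distorting the linear alkyne. The forecaster expected an unequal pair of forming bonds. It reasoned that the aryl ring on C7 would spread any radical-like character there, so that the bond to C2 should form ahead. It thought that the ring oxygen would activate C3 and that C9 would be the harder end beside the carbonyl. C3-C2 should therefore be the shorter bond and C9-C7 the longer one. The forecaster pictured both bonds still long at the saddle point and it judged that this point would lie midway along the path.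

Now we can open the calculation. The saddle point has a single imaginary frequency of 500i cm-1, and the path has a single stage. Take the bond at C9 to begin with. The optimised structure has a C9-C7 distance of 2.67 Å at the transition state. The forecast of 2.45 Å for C9-C7 was 0.22 Å too short. Turn to the bond at C3, which shows a C3-C2 distance of 1.96 Å. The forecast of 2.15 Å for C3-C2 was 0.19 Å too long.

The next question needs a measure. Bond orders are Wiberg bond orders in the IAO basis and charges are IAO charges, at B3LYP-D3(BJ)/def2-SVP. So how far has each bond come? The saddle point has C9-C7 with a bond order of 0.17 at the transition state and C3-C2 with a bond order of 0.48. Among the other bonds, the structure shows C1-C8 with a bond order of 1.39, C8-C3 with a bond order of 1.27 and C7-C2 with a bond order of 2.36. C9-C7 stands at 18% of its change in bond order, and C3-C2 stands at 48% of its change in bond order. The two forming bonds have made 33% of their change in bond order on average. The blind forecast that the transition state would be central does not hold: the saddle point is early. Along the path C3-C2 changes before C9-C7. C3-C2 makes up 88% of the stretching of the two forming bonds in the imaginary mode.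

Now look at the frontier orbitals. The gap from the HOMO of partner B to the LUMO of partner A at B3LYP-D3(BJ)/def2-SVP, 5.5 eV, is larger than the gap from the HOMO of partner A to the LUMO of partner B at B3LYP-D3(BJ)/def2-SVP, 3.7 eV. As for charge, partner A has given up 0.04 e of charge at the transition state, and partner B has taken up 0.04 e of charge at the transition state.

That leaves the energies, so we fix the convention. The level is ωB97M-V/def2-TZVP//B3LYP-D3(BJ)/def2-SVP in the gas phase and the energies are given in electronic energy, unless something else is named; a barrier is counted from the complex of the two partners. Reaching the saddle point costs each partner something: the electronic distortion energy of partner A at B3LYP-D3(BJ)/def2-SVP in the gas phase, 19.9 kcal/mol, is larger than that of partner B, 11.7 kcal/mol. The distorted partners then meet with an electronic interaction energy of -15.9 kcal/mol between the two distorted partners at the transition state at B3LYP-D3(BJ)/def2-SVP in the gas phase. The step as a whole carries a -35.6 kcal/mol reaction energy in electronic energy between the minima at the two ends of the path at ωB97M-V/def2-TZVP//B3LYP-D3(BJ)/def2-SVP in the gas phase. Finally, the climb itself. Keeping the structures of the saddle point and of the minima on both sides as B3LYP-D3(BJ)/def2-SVP gave them, the barrier in electronic energy above the complex of the two partners in the gas phase is 23.2 kcal/mol at B3LYP-D3(BJ)/def2-SVP, 20.2 kcal/mol at PBE0-D3(BJ)/def2-SVP, 21.0 kcal/mol at PBE0-D3(BJ)/def2-TZVP, 28.2 kcal/mol at ωB97X-D/6-311+G(d,p) and 27.8 kcal/mol at ωB97M-V/def2-TZVP. The blind forecast of 27.0 kcal/mol for the barrier in electronic energy above the complex of the two partners at ωB97M-V/def2-TZVP//B3LYP-D3(BJ)/def2-SVP in the gas phase was 0.8 kcal/mol too low, which counts as a hit.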